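What do the two sides of this step contain, and which bonds differ between them?

Let us take it atom by atom, from the groups at the reacting atoms as they are drawn: `CCCS(=O)(=O)[N:4]=[S:3](CC)[CH2:2][CH3:1]>>CCCS(=O)(=O)[NH:4][S:3]CC.[CH2:2]=[CH2:1]`. The step drawn here, read from left to right, is a syn elimination of a sulfilimine over five centres, the nitrogen taking the beta hydrogen, giving an alkene and a sulfenamide. The left side is a single molecule, the sulfilimine `CCCS(=O)(=O)[N:4]=[S:3](CC)[CH2:2][CH3:1]`. Its nitrogen N4 carries a propylsulfonyl group, whose sulfur bears two doubly bound oxygens and a propyl chain. Its sulfur S3 carries two ethyl groups, and one of these reacts: the methylene carbon C2 is bound to S3, and the methyl carbon C1 next to it holds H1 beside two other hydrogens. The nitrogen-sulfur bond is drawn double here, and no formal charge appears anywhere in the drawing. The right side holds two molecules. One is the sulfenamide `CCCS(=O)(=O)[NH:4][S:3]CC`, in which the nitrogen-sulfur bond is drawn single, N4 bears the former H1, and S3 carries one ethyl group. The other is the alkene `[CH2:2]=[CH2:1]`, built from C1 and C2 with two hydrogens on each. One bond is new on the product side: H1-N4 forms. Two are gone: H1-C1 breaks, and C2-S3 breaks. C1-C2 rises to a double bond.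

A single level serves throughout, B3LYP-D3(BJ)/def2-SVP in the gas phase, for geometries and harmonic frequencies too; the two reaction energies told here are taken between the separate, relaxed molecules of the two sides, as the product side's energy less the reactant side's; the class is one in which one molecule becomes two; 298.15 K, every species an ideal gas at 1 atm; the entropy term means minus the temperature times the entropy of the product side less that of the reactant side, so lost entropy shows as a plus. This step has an electronic reaction energy of 5.1 kcal/mol; in free energy it stands at -9.1 kcal/mol: a correction of -14.2 kcal/mol. One molecule ends as two, so vibration has turned into free motion: the entropy term alone comes to -12.1 kcal/mol; the remaining -2.1 kcal/mol of the correction comes from zero-point energy and thermal enthalpy. Class aside, over 8,900 computed steps in which one molecule becomes two, none larger than 27 non-hydrogen atoms, the correction has a median of -15.2 kcal/mol, and four in five lie between -17.1 kcal/mol and -13.4 kcal/mol; for a step whose class is not counted, that gives the rule by the count of molecules: electronic reaction energy less 15.2 kcal/mol, margin 1.9 kcal/mol. That margin comes from the steps counted, most of which lose a small molecule, and does not hold for every class: many steps that split a molecule take off about 18 kcal/mol. Within the class, over 95 counted steps, the correction has its median at -13.7 kcal/mol; -15.0 kcal/mol to -13.3 kcal/mol holds four of five; this step lies inside that range. For a further step of the class: take 13.7 kcal/mol off its electronic reaction energy to obtain the one in free energy; margin 1.3 kcal/mol, and at least four in five of the counted corrections lie that near the median; both margins are on the correction between the two kinds of energy, neither on the level's own error. This step by the count of molecules: -10.1 kcal/mol, against -9.1 kcal/mol from the calculation, a gap of 1.0 kcal/mol, inside the count's margin of 1.9 kcal/mol. By the class's median, 5.1 kcal/mol less 13.7 kcal/mol, the estimate for this step is -8.6 kcal/mol: a gap of 0.5 kcal/mol to the computed -9.1 kcal/mol, inside the class's margin of 1.3 kcal/mol; here the class's rule comes nearer.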